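What can a forecaster see of this step before any calculation? It sees the structures, with labels on the reacting atoms: `C=C/[CH:3]=[N+:5](/C)[CH2-:6].C/[CH:4]=[CH:9]/OC(F)(F)F>>C=C[C@@H:3]1[N:5](C)[CH2:6][C@H:4](C)[C@H:9]1OC(F)(F)F`. The step drawn here, read from left to right, is a 1,3-dipolar cycloaddition of an azomethine ylide to an alkene. Partner A is `C=C/[CH:3]=[N+:5](\[CH2-:6])C`, which bears C3, N5 and C6, and partner B is `C/[CH:4]=[CH:9]/OC(F)(F)F`, which bears C4 and C9. The drawing can be read closely. C3 carries a vinyl group, C6 is a bare methylene end, and N5 carries a methyl group. On the other molecule, C4 carries a methyl group and C9 a trifluoromethoxy group. Two bonds form, C3-C9 and C6-C4, and the ring of the product has five atoms: C3, N5, C6, C4 and C9. C3-N5 drops to a single bond, and so does C9-C4. The forecaster saw all of this, along with the level and the medium. It could see no energy, no length and no bond order, so everything it said about those had to be reasoned.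

The forecaster reasoned that partner A would be high-lying and electron-rich because its vinyl group offers only weak stabilization. It judged partner B to be roughly neutral. It expected the trifluoromethyl group to pull back much of the oxygen's donation. Partner A was therefore expected to donate into partner B. The forecaster expected a modest electronic barrier, and it expected the entropy cost of joining two molecules to inflate the free-energy barrier. The two new bonds were not expected to keep the same pace. The forecaster reasoned that C6 would be the more exposed and more nucleophilic end, and that the accepting orbital would be concentrated on C4. C6-C4 should then be the more advanced bond. C3-C9 should be the longer one, since its two carbons would be less well matched electronically. The forecaster reasoned that a strongly downhill step between reactive partners should have an early transition state, with both forming bonds still long.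

What has to be settled before any of this can be tested? The terms come before the energies: the setting, unless another is named: free energy (harmonic, 1 M), ωB97M-V/def2-TZVP//B3LYP-D3(BJ)/def2-SVP, the gas phase, with a barrier measured from the separated molecules. How much does the whole step release? Its balance is a reaction energy that comes to -52.1 kcal/mol between the separate, relaxed molecules of the two sides, in free energy (harmonic, 1 M) at ωB97M-V/def2-TZVP//B3LYP-D3(BJ)/def2-SVP in the gas phase. And what stands between the two sides? The calculation gives a barrier of 13.8 kcal/mol above the separated molecules, in free energy (harmonic, 1 M) at ωB97M-V/def2-TZVP//B3LYP-D3(BJ)/def2-SVP in the gas phase. The blind forecast of 21.0 kcal/mol for the barrier in free energy (harmonic, 1 M) above the separated molecules at ωB97M-V/def2-TZVP//B3LYP-D3(BJ)/def2-SVP in the gas phase turned out 7.2 kcal/mol too high.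

How does the change run along the path? Along the path the bonds change in one stage. That leaves the geometry of the saddle point to be asked about, one new bond at a time. The optimised structure has C3-C9 at 2.42 Å at the transition state, and C3-C9 at 1.56 Å at the product end of the path. The blind forecast of 2.38 Å for C3-C9 at the transition state turned out 0.04 Å too short, which counts as a hit. The second new bond comes out with C6-C4 at 2.34 Å, and C6-C4 at 1.55 Å at the product end of the path. The blind forecast of 2.17 Å for C6-C4 at the transition state turned out 0.17 Å too short. Set side by side, C6-C4 at the transition state, 2.34 Å, is shorter than C3-C9, 2.42 Å.

Which orbital pairing of the two partners is the closer one? Here the gap from the HOMO of partner B to the LUMO of partner A at B3LYP-D3(BJ)/def2-SVP, 6.1 eV, is larger than the gap from the HOMO of partner A to the LUMO of partner B at B3LYP-D3(BJ)/def2-SVP, 4.3 eV. What has to be known next is how charge and bonding stand at the saddle point. The bond orders are of Wiberg's kind, in the IAO basis and the charges are IAO charges, at B3LYP-D3(BJ)/def2-SVP. In the computed structure, partner A has given up 0.16 e of charge at the transition state, and partner B has taken up 0.16 e of charge at the transition state.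

A distance alone leaves open how much bond stands across it. The new bonds carry a bond order of 0.25 for C3-C9 at the transition state and a bond order of 0.31 for C6-C4. The other ring bonds stand at a bond order of 1.27 for C3-N5, a bond order of 1.58 for C9-C4 and a bond order of 1.32 for N5-C6. How far along the way is that? C3-C9 has covered 25% of the way to its product bond order, and C6-C4 has covered 30% of the way to its product bond order. The two forming bonds have made 27% of their change in bond order on average. The blind forecast that the transition state would be early holds: the saddle point is early.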